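Which bonds change in this step, and what sits at the atoms that carry them?

Start with the groups on the reacting atoms in the drawing: `C[n:3]1[n:2][n:5][c:8](-c2ccc(-c3ccccc3Cl)o2)[n:6]1>>C[N-:3][N+:6]#[C:8]c1ccc(-c2ccccc2Cl)o1.[N:2]#[N:5]`.

The step drawn here, read from left to right, is a loss of dinitrogen from a 2-substituted tetrazole to a nitrile imine.

The reactant holds a five-membered ring of four nitrogens and one carbon, in the order N3, N2, N5, C8, N6, with N6 bonded back to N3. A methyl group sits on N3. C8 carries a furan ring, joined through a furan carbon next to the oxygen, and the furan's other carbon next to the oxygen bears a phenyl ring with a chlorine ortho to the bond between the two rings. N2, N5 and N6 carry no substituent.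

Two ring bonds break: N3-N2 and C8-N5. N2 and N5 leave as the molecule `[N:2]#[N:5]`, with a triple bond drawn between them. The atoms N3, N6 and C8 make up the open chain of the other product, `C[N-:3][N+:6]#[C:8]c1ccc(-c2ccccc2Cl)o1`. There, C8-N6 is drawn as a triple bond, with a formal positive charge on N6 and a formal negative charge on N3. C8 has two neighbours in this product, N6 and the furan carbon.

No structure was relaxed in a solvent model: each such model acts on the gas-phase geometries as they are; the barriers told here are electronic energies, all at B3LYP-D3(BJ)/def2-SVP; barriers are heights above the reactant at its lowest located minimum.

This step's barrier is 47.2 kcal/mol in a conductor-like polarizable continuum model of acetonitrile and 48.3 kcal/mol in the SMD (solvation model based on density) continuum model of acetonitrile: a change of +1.1 kcal/mol.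

In the class as counted, 274 steps, the same change of model shifts the barrier by +1.1 kcal/mol in the median, and by +0.7 kcal/mol to +1.3 kcal/mol in eight of ten; this step belongs to those counted and lies within that span.

If a further step of this class is in question, add 1.1 kcal/mol to the value in the conductor-like model of acetonitrile, and the result estimates that step's barrier in the SMD model of acetonitrile; the margin on that is 0.4 kcal/mol (so far does the span reach from its median); the margin is on the shift alone, not on how true either model is.

Put to this step, the rule gives 47.2 kcal/mol plus 1.1 kcal/mol, or 48.3 kcal/mol: to the tenth the barrier computed in the SMD model of acetonitrile; with nothing added the gap would be 1.1 kcal/mol.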